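`C/[N:4]=[N+:6](\C)[N-:3]c1cc(F)cc(F)c1.Cl[C:9]#[CH:7]>>C[N:4]1[N:6](C)[N:3](c2cc(F)cc(F)c2)[C:9](Cl)=[CH:7]1`

`C/[N:4]=[N+:6](\C)[N-:3]C1CCC1.Cl[C:9]#[CH:7]>>C[N:4]1[N:6](C)[N:3](C2CCC2)[C:9](Cl)=[CH:7]1`

One class holds both reactions shown: taken from left to right as drawn, either one is a 1,3-dipolar cycloaddition of an azimine to an alkyne.

The 3,5-difluorophenyl member and the cyclobutyl member start from the same alkyne, with chlorine on C9 and hydrogen on C7, and from the same three-nitrogen chain, N4, N6, N3. On the left-hand side of each reaction stand two separate molecules. In the chain, N4 carries a methyl group and is double-bonded to N6; N6 carries the second methyl group and a positive charge; N3 carries a negative charge. On the right-hand side stands a single neutral molecule, built around a five-membered ring of N3, N6, N4, C7 and C9.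

Two new bonds make that ring: N4-C7 forms at one end of the chain, and N3-C9 forms at the other. No pair of bonded atoms comes apart. N4-N6 drops to a single bond. C7-C9 is a triple bond on the left and a double bond on the right.

The one group that changes is the one on N3. In the 3,5-difluorophenyl member, N3 carries a phenyl ring with two fluorines; in the cyclobutyl member, it carries a four-membered carbon ring. On both sides of each reaction this group sits directly on N3, an atom that gains a new bond. On the right-hand side it is also next to C9, which holds the chlorine. The two fluorines lie further off, out on the phenyl ring.

Both reaction energies are defined alike: the difference between the separate, relaxed molecules of the two sides, with the left-hand side subtracted; two reaction energies within 1.0 kcal/mol of each other are too close to call; otherwise the more negative one is named as the lower; reactants and products keep their gas-phase structures, and the solvent model is applied to these in a single-point calculation; the reaction energies compared are electronic ones, from the single level B3LYP-D3(BJ)/def2-SVP.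

For the reaction energy in the gas phase the calculation returns -59.7 kcal/mol for the 3,5-difluorophenyl member and -61.0 kcal/mol for the cyclobutyl member: the cyclobutyl member is lower in reaction energy by 1.3 kcal/mol.

The 3,5-difluorophenyl member's reaction energy in a conductor-like polarizable continuum model of toluene amounts to -57.1 kcal/mol, the cyclobutyl member's to -58.4 kcal/mol; the cyclobutyl member's reaction energy is the lower of the two, by 1.3 kcal/mol.

The difference, the cyclobutyl member's reaction energy less the 3,5-difluorophenyl member's, is what a formal exchange would cost or give: the cyclobutyl member's reaction forwards together with the 3,5-difluorophenyl member's backwards.

The step from the gas phase to the conductor-like model of toluene changes the reaction energy of the 3,5-difluorophenyl member by +2.6 kcal/mol and that of the cyclobutyl member by +2.6 kcal/mol: the difference stays at -1.3 kcal/mol, the same to the tenth.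

The count for this class covers 570 pairs built from 377 reactions: one reaction energy shifts by 3.7 kcal/mol and a pair's difference by 0.8 kcal/mol (median sizes); in eight pairs out of ten the difference changes by 1.7 kcal/mol at most; 447 pairs can be ranked in the gas phase, and in the conductor-like model of toluene the ranking is unchanged in 423, reversed in none and lost, as too close, in 24; that count includes this pair.

For a pair of the class that was not counted, carry the difference in the gas phase over unchanged; eight times out of ten the difference in the conductor-like model of toluene lies within 1.7 kcal/mol of that; the lower member stays the lower in 423 of 447 pairs that can be ranked; for a single reaction energy the median shift is 3.7 kcal/mol, two times the difference's 0.8 kcal/mol or more; the counts compare one setting with the other and give no verdict on the continuum model.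

The rule holds exactly here: the difference is the same to the tenth at both settings; the cyclobutyl member stays the lower member, in the gas phase and in the conductor-like model of toluene.

How often such an estimate holds was counted on some computed cases of the class; for further cases it may hold less often.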